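Student: If a paper quotes one barrier for this cycloaddition, how much does that number depend on the level named beside it?

Tutor: Let us begin with the drawn structures. The diene `[CH2:4]=[C:1](C)/[CH:2]=[CH:7]/C` carries a methyl group on C1, next to its methylene end C4, and another methyl group on its other end, C7. The partner `[CH2:8]=[CH:5][N+](=O)[O-]` has the nitro group on C5, while C8 is a plain methylene carbon. In the product `C[C:1]1=[CH:2][C@H:7](C)[CH2:8][C@@H:5]([N+](=O)[O-])[CH2:4]1` C4 is joined to C5 and C7 to C8, so two new bonds form: C4-C5 forms and C7-C8 forms. C4-C1, C2-C7 and C5-C8 each drop to a single bond, and C1-C2 rises to a double bond. The product is a six-membered carbon ring with the nitro group and both methyl groups still attached.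

At the saddle point the reacting atoms form a ring of six atoms, in the exo arrangement. That saddle point, and the minima on both sides of it, were optimised at B3LYP-D3(BJ)/def2-SVP in the gas phase; the other levels are single points on those structures.

A convention is needed now: unless something else is named, an energy here is an electronic energy at B3LYP-D3(BJ)/def2-SVP in the gas phase, and a barrier is counted from the separated molecules.

What does each change of level do to the height of the saddle point? Take the same name without its correction term as the starting case: set against B3LYP-D3(BJ)/def2-SVP, B3LYP/def2-SVP//B3LYP-D3(BJ)/def2-SVP raises the barrier, counted from the separated molecules, by 9.2 kcal/mol, both in electronic energy in the gas phase. How does the next level, with the same basis set, treat the step? Here, set against B3LYP-D3(BJ)/def2-SVP, PBE0-D3(BJ)/def2-SVP//B3LYP-D3(BJ)/def2-SVP lowers the barrier, counted from the separated molecules, by 1.9 kcal/mol, both in electronic energy in the gas phase. And the range-separated level with the triple-zeta basis set? In that case, set against B3LYP-D3(BJ)/def2-SVP, ωB97X-D/def2-TZVP//B3LYP-D3(BJ)/def2-SVP raises the barrier, counted from the separated molecules, by 7.9 kcal/mol, both in electronic energy in the gas phase.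

Which heights stand behind these shifts? The geometry's own level yields a barrier of 9.2 kcal/mol in electronic energy above the separated molecules at B3LYP-D3(BJ)/def2-SVP in the gas phase. The single point that comes next has a barrier of 18.4 kcal/mol in electronic energy above the separated molecules at B3LYP/def2-SVP//B3LYP-D3(BJ)/def2-SVP in the gas phase. After it we find a barrier of 7.3 kcal/mol in electronic energy above the separated molecules at PBE0-D3(BJ)/def2-SVP//B3LYP-D3(BJ)/def2-SVP in the gas phase. With the triple-zeta basis set there is a barrier of 10.2 kcal/mol in electronic energy above the separated molecules at PBE0-D3(BJ)/def2-TZVP//B3LYP-D3(BJ)/def2-SVP in the gas phase. The remaining single point shows a barrier of 17.1 kcal/mol in electronic energy above the separated molecules at ωB97X-D/def2-TZVP//B3LYP-D3(BJ)/def2-SVP in the gas phase.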